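`CC(C)C[C:2]1=[CH:6][CH2:5][O:3][S@:7](=O)[CH2:1]1`

I start with the drawing. C2 carries the isobutyl group and stands in the ring, doubly bonded to C6. C1 is a ring methylene between C2 and S7. C5 is a ring methylene between C6 and O3. S7 is bonded to O3 and holds one further oxygen outside the ring. The ring has six members: C1, C2, C6, C5, O3 and S7. The step as drawn is `CC(C)C[C:2]1=[CH:6][CH2:5][O:3][S@:7](=O)[CH2:1]1>>CC(C)C[C:2]([CH:6]=[CH2:5])=[CH2:1].O=[S:7]=[O:3]`. As drawn, from left to right, this step is a retro-hetero-Diels-Alder loss of sulfur dioxide from a sultine to a diene.

Now the bonds. C1-S7 breaks. C5-O3 breaks. C1-C2 rises to a double bond, and C6-C5 rises to a double bond. C2-C6 drops to a single bond. O3-S7 gains double-bond character. C2 keeps the isobutyl group in the open diene.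

How high is the climb? The forecaster judged the carbon-sulfur bond long and weak. The carbon-oxygen bond was expected to loosen readily because it is allylic. The forecaster concluded that the ring should fall apart easily.

And the energy of the whole step? The forecaster reasoned that two sigma bonds would be traded for one extra carbon-carbon pi bond and a sulfur dioxide molecule. It thought sulfur dioxide a stable small molecule. It assumed that the diene would gain only limited delocalisation. The forecaster concluded that the fragmentation should be uphill on electronic energy.

Time to fix the terms: unless something else is named, an energy here is an electronic energy at ωB97M-V/def2-TZVP on geometries from B3LYP-D3(BJ)/def2-SVP in the gas phase, and a barrier is counted from the reactant at its lowest located minimum. I take the bare electronic energy and the calculation gives a barrier of 24.2 kcal/mol in electronic energy above the reactant at its lowest located minimum at ωB97M-V/def2-TZVP//B3LYP-D3(BJ)/def2-SVP in the gas phase. The blind forecast of 27.0 kcal/mol for the barrier in electronic energy above the reactant at its lowest located minimum at ωB97M-V/def2-TZVP//B3LYP-D3(BJ)/def2-SVP in the gas phase lies 2.8 kcal/mol over the calculated value.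

I move one kind of energy along. Zero-point energy brings a barrier of 22.2 kcal/mol in electronic energy with zero-point energy above the reactant at its lowest located minimum at ωB97M-V/def2-TZVP//B3LYP-D3(BJ)/def2-SVP in the gas phase.

The enthalpy of activation is the heat taken up at constant pressure in bringing the reactant to the saddle point. For that quantity I write down a barrier of 22.4 kcal/mol in enthalpy above the reactant at its lowest located minimum at ωB97M-V/def2-TZVP//B3LYP-D3(BJ)/def2-SVP in the gas phase.

Free energy is next, and with harmonic modes I get a barrier of 21.4 kcal/mol in free energy (harmonic, 1 atm) above the reactant at its lowest located minimum at ωB97M-V/def2-TZVP//B3LYP-D3(BJ)/def2-SVP in the gas phase. Treating the low modes after Grimme, I arrive at a barrier of 21.7 kcal/mol in free energy (low modes after Grimme, 1 atm) above the reactant at its lowest located minimum at ωB97M-V/def2-TZVP//B3LYP-D3(BJ)/def2-SVP in the gas phase. The standard state is the last setting, and there I read a barrier of 21.7 kcal/mol in free energy (low modes after Grimme, 1 M) above the reactant at its lowest located minimum at ωB97M-V/def2-TZVP//B3LYP-D3(BJ)/def2-SVP in the gas phase.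

Now the end of the step. I begin with a 9.0 kcal/mol reaction energy in electronic energy between the minima at the two ends of the path at B3LYP-D3(BJ)/def2-SVP in the gas phase. The path carries a 7.7 kcal/mol reaction energy in electronic energy between the minima at the two ends of the path at ωB97M-V/def2-TZVP//B3LYP-D3(BJ)/def2-SVP in the gas phase. I end on a 10.9 kcal/mol reaction energy in electronic energy between the separate, relaxed molecules of the two sides at ωB97M-V/def2-TZVP//B3LYP-D3(BJ)/def2-SVP in the gas phase. The blind forecast of 7.0 kcal/mol for the reaction energy in electronic energy between the separate, relaxed molecules of the two sides at ωB97M-V/def2-TZVP//B3LYP-D3(BJ)/def2-SVP in the gas phase lies 3.9 kcal/mol under the calculated value.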